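Start with the groups around the reacting atoms, and read them off this drawing: `C[SiH:2](C)[C:1](C1OCCO1)=[O:5]>>C[SiH:2](C)[O:5][C:1]C1OCCO1`. As drawn, from left to right, this step is a 1,2-shift of silicon from carbon to oxygen in an acylsilane. What sits on silicon? In `C[SiH:2](C)[C:1](C1OCCO1)=[O:5]`, Si2 carries two methyl groups and one hydrogen, and its fourth bond goes to C1. And on C1? That atom is a carbonyl carbon, double-bonded to O5, and its third neighbour is a ring carbon that bears one hydrogen and stands between the two oxygens of a five-membered ring. That ring holds three carbons and two oxygens, and its remaining two carbons form a pair of methylene groups. Which bonds change? The Si2-O5 bond forms, the Si2-C1 bond breaks, and C1-O5 drops to a single bond. What do you find at the other end? In `C[SiH:2](C)[O:5][C:1]C1OCCO1`, O5 stands between Si2 and C1, and C1 has two bonds, one to O5 and one to the ring carbon, with no hydrogen on it. No formal charge is drawn on any atom of either structure. The barriers told here are electronic energies, all at B3LYP-D3(BJ)/def2-SVP; nothing was optimised in a solvent model: the gas-phase geometries are kept, and the energy in such a model is computed on them as they are; barriers are heights above the reactant at its lowest located minimum. This step's barrier stands at 40.7 kcal/mol in the gas phase and at 41.3 kcal/mol in a conductor-like polarizable continuum model of toluene: the change of medium shifts the barrier by +0.6 kcal/mol. In the class as counted, 105 steps, the same change of medium shifts the barrier by +0.5 kcal/mol in the median, and by +0.1 kcal/mol to +0.9 kcal/mol in eight of ten; this step belongs to those counted and lies within that span. Where a further step of this class comes in, to get the barrier in the conductor-like model of toluene, add 0.5 kcal/mol to the one in the gas phase, plus or minus 0.4 kcal/mol (so far does the span reach from its median); the margin takes up the spread of the shift: how near a continuum model comes to a real solvent is another matter; more than half of the median shift is margin here (0.4 kcal/mol of 0.5 kcal/mol): the direction carries to a further step, the size much less so. This step's barrier by the rule is 40.7 kcal/mol plus 0.5 kcal/mol, which is 41.2 kcal/mol; computed in the conductor-like model of toluene, the barrier is 41.3 kcal/mol; the two lie 0.1 kcal/mol apart, inside the margin; with nothing added the gap would be 0.6 kcal/mol. With the geometries unchanged, a better level, ωB97M-V/def2-TZVP, gives this step a gas-phase barrier of 33.2 kcal/mol.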